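The forecaster could see the structures, the bonds that change, the level, the medium and what was asked; it could see no number from the calculation. The drawn reaction is `C[C:3](C)=[N+:9]=[N-:1].C[C:2]#[C:8]CO>>C[C:3]1(C)[N:9]=[N:1][C:8](CO)=[C:2]1C`. The step drawn here, read from left to right, is a 1,3-dipolar cycloaddition of a diazo compound to an alkyne. Partner A is `C[C:3](C)=[N+:9]=[N-:1]`, which bears N1, C3 and N9, and partner B is `C[C:2]#[C:8]CO`, which bears C2 and C8.

C3 carries two methyl groups and is double-bonded to N9, and N1 stands at the end of that chain. C2 carries a methyl group, C8 carries a hydroxymethyl group, and a triple bond joins them. Two bonds form, C3-C2 and N1-C8, so a five-membered ring closes. C3-N9 drops to a single bond, and C2-C8 is drawn double in the product.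

The forecaster reasoned that C3 would be the nucleophilic end of the dipole, and that neither end of the triple bond would be strongly polarized. The forecaster expected C3-C2 to be distinctly shorter than N1-C8 at the transition state. The forecaster argued that an electron-rich dipole and an alkyne with no activating group would pair poorly. It also reasoned that freezing the two partners into a tight cyclic geometry should carry an entropic penalty. The forecaster inferred its barrier from these costs, counting from the complex of the two partners. It reasoned that both forming distances would stay well above single-bond values, and it concluded that the transition state would be central.

What has to be known before any of this can be tested? The path itself comes first: is there one saddle point or several? The path has a single stage, and the saddle point carries a single imaginary frequency of 431i cm-1. What moves in that mode? Of the stretching of the two forming bonds in the imaginary mode, C3-C2 makes up 60%, and of the stretching of the two forming bonds in the imaginary mode, N1-C8 makes up 40%.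

Lengths need a yardstick, so what does a finished bond measure here? The yardstick comes with C3-C2 measuring 1.51 Å at the product end of the path and N1-C8 measuring 1.43 Å. And at the saddle point? The optimised structure has C3-C2 measuring 2.30 Å at the transition state, and the forecast of 2.20 Å for C3-C2 was 0.10 Å too short, which counts as a hit. The other forming bond shows N1-C8 measuring 2.33 Å, and the forecast of 2.42 Å for N1-C8 was 0.09 Å too long, which counts as a hit.

Distances alone give a poor measure of progress, and the next question needs a second one: the charges are IAO charges and the bond orders are of Wiberg's kind, in the IAO basis, at B3LYP-D3(BJ)/def2-SVP. How far have the new bonds come? The bond order of C3-C2 at the transition state, 0.28, and that of N1-C8, 0.24, are about the same. C3-C2 stands at 28% of its change in bond order at the transition state, and N1-C8 stands at 22% of its change in bond order. On average the two forming bonds stand at 25% of their change in bond order. The blind forecast that the transition state would be central does not hold: the saddle point is early.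

Which way has charge moved by then? Partner A has given up 0.11 e of charge at the transition state, and partner B has taken up 0.11 e of charge at the transition state.

Energies come next, and they need a stated convention. The setting, unless another is named: free energy (harmonic, 1 M), ωB97M-V/def2-TZVP//B3LYP-D3(BJ)/def2-SVP, the gas phase, with a barrier measured from the complex of the two partners. What does the deformation of each molecule cost? The electronic distortion energy of partner B at B3LYP-D3(BJ)/def2-SVP in the gas phase, 12.0 kcal/mol, is smaller than that of partner A, 16.3 kcal/mol. Set against those costs is an electronic interaction energy of -18.5 kcal/mol between the two distorted partners at the transition state at B3LYP-D3(BJ)/def2-SVP in the gas phase. How much separates the two ends of the path? The calculation places a -47.6 kcal/mol reaction energy in free energy (harmonic, 1 M) between the minima at the two ends of the path at ωB97M-V/def2-TZVP//B3LYP-D3(BJ)/def2-SVP in the gas phase between them.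

That leaves the height of the pass, and the sceptic's question of how much it depends on the method. Keeping the structures of the saddle point and of the minima on both sides as B3LYP-D3(BJ)/def2-SVP gave them, the barrier in free energy (harmonic, 1 M) above the complex of the two partners in the gas phase is 21.6 kcal/mol at B3LYP-D3(BJ)/def2-SVP, 22.1 kcal/mol at B3LYP-D3(BJ)/def2-TZVP, 22.1 kcal/mol at M06-2X/6-311+G(d,p), 20.7 kcal/mol at PBE0-D3(BJ)/def2-SVP and 22.2 kcal/mol at ωB97M-V/def2-TZVP. The blind forecast of 24.0 kcal/mol for the barrier in free energy (harmonic, 1 M) above the complex of the two partners at ωB97M-V/def2-TZVP//B3LYP-D3(BJ)/def2-SVP in the gas phase was 1.8 kcal/mol too high, which counts as a hit.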